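Student: In `C[C:5](=O)[CH2:9]O[C:3](=O)[NH2:1]>>O=[C:3]1O[CH2:9]1.C[C:5](=O)[NH2:1]`, which bonds change, and how high is the hill?

Tutor: Begin with what the drawing shows. The reactant `C[C:5](=O)[CH2:9]O[C:3](=O)[NH2:1]` is a chain. At one side stands a ketone: C5 bears a methyl group, a carbonyl oxygen and the methylene carbon C9. C9 is bonded to an oxygen, and that oxygen is bonded to C3. C3 bears a carbonyl oxygen of its own and the amino nitrogen N1. Now the products. In `O=[C:3]1O[CH2:9]1`, C3, C9 and the oxygen between them make a ring of three atoms. In `C[C:5](=O)[NH2:1]`, the amino group sits on C5. Reading the two sides against each other gives four changes. C9-C3 forms. C5-N1 forms. C9-C5 breaks. C3-N1 breaks. The four reacting atoms make a ring of four at the transition state, and the amino group and the methylene carbon trade places across it.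

A forecaster who saw only the structures thought about this before any number was known. The forecaster reasoned that N1 should attack the ketone carbon C5 readily, since it judged C5 the most electrophilic site. It therefore expected the new bond from N1 to C5 to resemble a slightly stretched single bond at the transition state. The forecaster argued that the lone pair of N1 is shared with the neighbouring carbonyl group, so that C3-N1 should be reluctant to break. It expected that bond to be stretched but to keep much of its bonding. Of these two bonds, C5-N1 was expected to be the further along. For the barrier, the forecaster reasoned that a forced four-centre exchange, the loss of the lone-pair sharing and a small lactone ring in the product should all cost energy.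

Now the saddle point itself. The calculation gives 1.82 Å for C9-C3 and 1.58 Å for C5-N1 and 2.29 Å for C9-C5 and 1.55 Å for C3-N1 at the transition state. On the bond from nitrogen to the ketone carbon: the forecast of 1.72 Å for C5-N1 came out 0.14 Å too long, which counts as a hit. On the bond from nitrogen to its old carbon: the forecast of 1.85 Å for C3-N1 came out 0.30 Å too long.

Lengths of different kinds of bond are awkward to set side by side, and bond orders help here; the bond orders are of Wiberg's kind, in the IAO basis and the charges are IAO charges, at B3LYP-D3(BJ)/def2-SVP on the data set's geometries. On the two bonds to nitrogen: C5-N1 stands at 61% of its change in bond order at the transition state, and C3-N1 stands at 36% of its change in bond order. On how these two compare: the blind forecast that C5-N1 would be further along than C3-N1 at the transition state holds: at the transition state, C3-N1 is less advanced than C5-N1. On the two bonds to the methylene carbon: C9-C5 stands at 72% of its change in bond order at the transition state, and C9-C3 stands at 42% of its change in bond order. For that pair, at the transition state, C9-C5 is further along than C9-C3. What does C9 look like between its two partners? The calculation gives C9 with a charge of -0.29 e at the transition state, beside C3 with a charge of 0.57 e. Averaged over the whole ring, the four forming and breaking bonds have made 53% of their change in bond order on average, and the saddle point is central.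

That leaves your second question, the energies. A word on conventions: what follows is electronic energy at B3LYP-D3/TZVP in the gas phase wherever nothing else is named, with each barrier counted from the reactant as the data set optimised it on its own. The RGD1 data set gives the energies, at B3LYP-D3/TZVP; ours, on the set's geometries, are the bond orders and charges, at B3LYP-D3(BJ)/def2-SVP; the set assigned the saddle point to this reaction with a trained classifier, and it reports no path followed from it at a DFT level. For the climb the calculation gives a barrier of 86.9 kcal/mol in electronic energy at B3LYP-D3/TZVP in the gas phase (above the reactant as the data set optimised it on its own). On the barrier: the blind forecast of 58.0 kcal/mol for the barrier in electronic energy at B3LYP-D3/TZVP in the gas phase (above the reactant as the data set optimised it on its own) came out 28.9 kcal/mol too low. For the two sides the calculation gives a reaction energy in electronic energy at B3LYP-D3/TZVP in the gas phase (between the molecules of the two sides, each as the data set optimised it on its own) that comes to 39.5 kcal/mol. For the way back it gives a reverse barrier in electronic energy at B3LYP-D3/TZVP in the gas phase (above the separate products, each as the data set optimised it on its own) that comes to 47.3 kcal/mol.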